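At the reactant end of the path stand two molecules, `C[CH:3]=[N+:2]=[N-:7]` and `C[C:1](C)=[CH:4]C1CCC1`. In the diazo compound, C3 bears a methyl group and a hydrogen and is doubly bonded to N2, the central nitrogen, which carries the formal positive charge; N7, at the end of the chain, carries the formal negative charge. In the alkene, C1 bears two methyl groups and is doubly bonded to C4, which bears a hydrogen and a cyclobutyl group. The structure drawn on the other side is `C[C@@H:3]1[N:2]=[N:7][C:1](C)(C)[C@H:4]1C1CCC1`, which contains a five-membered ring. That ring runs through C3, N2, N7, C1 and C4, and the two methyl groups remain on C1. The drawing fixes the configuration at C3 and at C4, the two ring carbons that bear a hydrogen. N2 and N7 are drawn doubly bonded on both sides.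

Two new bonds are needed to close the ring: C3-C4 and N7-C1. In the same step C3-N2 drops to a single bond and C4-C1 drops to a single bond.

As drawn, from left to right, this step is a 1,3-dipolar cycloaddition of a diazo compound to an alkene.

The open questions are taken up where the path reaches them. In what comes, unless the sentence names something else, read every energy as electronic energy at B3LYP-D3(BJ)/def2-SVP in the gas phase and every barrier as measured from the complex of the two partners. Bond orders are Wiberg bond orders in the IAO basis and charges are IAO charges. The path has a single stage.

Two pairs of atoms carry the discussion, C3 with C4 and N7 with C1, and in the calculation 2% of the way along the stretch of the path in which the bonds change, the electronic energy at B3LYP-D3(BJ)/def2-SVP in the gas phase lies 9.4 kcal/mol above the complex of the two partners; C3-C4 measures 2.64 Å (bond order 0.06), N7-C1 measures 2.61 Å (0.05).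

Where along this stretch does the transition state lie? The transition state lies at 35% of the stretch of the path in which the bonds change.

How high does it stand? The calculation arrives at a barrier that comes to 17.3 kcal/mol in electronic energy above the complex of the two partners at B3LYP-D3(BJ)/def2-SVP in the gas phase. Beside it stands a barrier that comes to 19.4 kcal/mol in electronic energy above the complex of the two partners at ωB97M-V/def2-TZVP//B3LYP-D3(BJ)/def2-SVP in the gas phase.

How far have the bond changes come at that saddle point? Judged by how far the bond changes have come at the transition state, 31% on average (under 40% early, over 60% late), the transition state is early; the per cent of the stretch says where it lies on the way, which is another measure.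

Next the atoms to look at are the same two pairs, C3 with C4 and N7 with C1: 73% of the way along the stretch of the path in which the bonds change, the electronic energy at B3LYP-D3(BJ)/def2-SVP in the gas phase lies 2.1 kcal/mol below the complex of the two partners; C3-C4 measures 1.82 Å (bond order 0.83), N7-C1 measures 1.94 Å (0.68).

At 73% of that stretch the path is not yet at its end: the energy there lies 28.4 kcal/mol above the minimum at the product end of the path. For the whole step the calculation finds a reaction energy of -30.5 kcal/mol in electronic energy between the minima at the two ends of the path at B3LYP-D3(BJ)/def2-SVP in the gas phase. With the geometries unchanged, a better level, ωB97M-V/def2-TZVP, gives this step a reaction energy of -39.2 kcal/mol.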